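How high is the climb when two open-chain molecules join into a single ring? The step as drawn is `[CH:7]#[N+:8][CH2-:5].N#CC[N:6]=[CH2:3]>>N#CC[N:6]1[CH2:5][N:8]=[CH:7][CH2:3]1`. As drawn, from left to right, this step is a 1,3-dipolar cycloaddition of a nitrile ylide to an imine. Partner A is `[CH:7]#[N+:8][CH2-:5]`, which bears C5, C7 and N8, and partner B is `[CH2:3]=[N:6]CC#N`, which bears C3 and N6.

Start with what the drawing demands. In partner A, N8 carries a formal positive charge and C5 a formal negative one, while C7 is the carbon at the triple bond to N8. In partner B, C3 and N6 are joined by a double bond, and N6 bears a cyanomethyl group. Two bonds form, C7-C3 and C5-N6, and they close a five-membered ring of C3, N6, C5, N8 and C7. C3-N6 drops to a single bond, and C7-N8 drops from a triple to a double bond. Several things are open. How long are the new bonds at the transition state? How far has each come? Which partner gives electrons, and what does it cost to bend each partner into shape?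

The saddle point, with a single imaginary frequency of 342i cm-1, shows 2.20 Å for C7-C3 and 2.51 Å for C5-N6 at the transition state. The finished ring has C7-C3 measuring 1.51 Å at the product end of the path and C5-N6 measuring 1.47 Å. Distances alone leave the progress open, so bond orders have to be consulted. The bond orders are of Wiberg's kind, in the IAO basis and the charges are IAO charges, at B3LYP-D3(BJ)/def2-SVP. The bond order of C7-C3 at the transition state, 0.34, is larger than that of C5-N6, 0.20. What of the bonds already present in the reactants? The calculation has C3-N6 with a bond order of 1.65 at the transition state and N8-C5 with a bond order of 1.54. Where on the path does this point lie? The two forming bonds have made 26% of their change in bond order on average, and the transition state is early. The path has a single stage.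

Next, the direction of electron flow. Partner A has given up 0.21 e of charge at the transition state, and partner B has taken up 0.21 e of charge at the transition state. On the orbital side, the gap from the HOMO of partner B to the LUMO of partner A at B3LYP-D3(BJ)/def2-SVP, 7.2 eV, is larger than the gap from the HOMO of partner A to the LUMO of partner B at B3LYP-D3(BJ)/def2-SVP, 4.8 eV.

The question of cost needs a convention for energies: energies are given in free energy (low modes after Grimme, 1 M) at ωB97M-V/def2-TZVP//B3LYP-D3(BJ)/def2-SVP in the gas phase, unless something else is named, and a barrier is counted from the separated molecules. Bending the partners has its price, and the electronic distortion energy of partner A at B3LYP-D3(BJ)/def2-SVP in the gas phase, 9.8 kcal/mol, is larger than that of partner B, 7.2 kcal/mol. Against that price stands an electronic interaction energy of -16.8 kcal/mol between the two distorted partners at the transition state at B3LYP-D3(BJ)/def2-SVP in the gas phase.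

Now the opening question. The ring closure faces a barrier in free energy (low modes after Grimme, 1 M) above the separated molecules at ωB97M-V/def2-TZVP//B3LYP-D3(BJ)/def2-SVP in the gas phase that comes to 14.9 kcal/mol. And where does the step end? It ends with a reaction energy of -51.5 kcal/mol in free energy (low modes after Grimme, 1 M) between the separate, relaxed molecules of the two sides at ωB97M-V/def2-TZVP//B3LYP-D3(BJ)/def2-SVP in the gas phase.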